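The bonds to make and break can be read straight from the drawn reaction, `F[C:9](=[CH2:3])[CH2:1][CH2:7][C:8](F)=[CH2:5]>>F[C:9]([CH2:3][CH2:5][C:8](F)=[CH2:7])=[CH2:1]`: C3-C5 is the new bond and C1-C7 is the one that breaks. As drawn, from left to right, this step is a Cope rearrangement.

Take the left side atom by atom. The reactant, `C=C(F)CCC(=C)F`, is an open-chain diene of six carbons, and its chain runs C3, C9, C1, C7, C8, C5. C3 and C9 share one double bond, C8 and C5 share the other, and C1-C7 is the single bond in the middle of the chain, joining two methylene groups. C3 and C5 are the two methylene ends of the chain, each with two hydrogens, and these ends are the atoms that become joined. The molecule holds no ring, and the product holds none either.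

Now the groups on the reacting atoms. One fluorine stands on C9 and one on C8, so each of the two inner alkene carbons bears a halogen directly. C1 and C3 are the neighbours of C9, and C7 and C5 are the neighbours of C8. Nothing but hydrogen stands on C1, C3, C5 and C7. The chain carries no other substituent.

The rest of the bookkeeping comes from the drawn double bonds. C9-C1 rises to a double bond, and C7-C8 rises to a double bond. C3-C9 drops to a single bond, and C8-C5 drops to a single bond. The two carbon-fluorine bonds stay as drawn.

On the right, the chain runs C1, C9, C3, C5, C8, C7, with C3-C5 as the single bond in the middle and a methylene end at C1 and at C7. Written without labels, the product, `C=C(F)CCC(=C)F`, is the same string as the reactant: the two sides are one compound, and only the labels tell them apart.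

At the saddle point, C1, C7, C8, C5, C3 and C9 form a ring of six atoms, in the shape of a boat. The two fluorine-bearing carbons stand opposite each other in that ring, with two ring atoms between them either way round.

At B3LYP-D3(BJ)/def2-SVP in the gas phase: electronic energies, counted from the minimum at the reactant end of the path; a bond's progress is the share made of its change in Wiberg bond order between the path's two ends. 40.5 kcal/mol up to the saddle point, 0.0 kcal/mol from end to end of the path. The saddle point in numbers: C3-C5 2.16 Å (bond order 0.43) and C1-C7 2.16 Å (bond order 0.43). On the mean the two forming and breaking bonds have come 50% of their way at the saddle point; the 509 steps of its class computed alike show a median of 49%, eight of ten between 47% and 53%: this step lies inside that span. These steps split at their median reaction energy, -2.0 kcal/mol: the half with the lower reaction energies has its saddle points at a median of 48%, the other half at 50%: in this class the bonds have come less far at the saddle points of the steps with the lower reaction energies; this step is of the half with the higher reaction energies. Beside two other classes computed alike, from the most downhill on, each with its median reaction energy and the median of how far the bonds have come at its saddle points: a 1,3-dipolar cycloaddition of a nitrile imine to an alkyne, 149 steps: -107.9 kcal/mol, 15%; a 1,3-dipolar cycloaddition of an azimine to an alkene, 45 steps: -26.9 kcal/mol, 39%; this step's class, 509 steps: -2.0 kcal/mol, 49%. A next step of this step's class has 4 points to allow for around the class's median: eight of ten or more of its steps keep within that; less far the lower that next step's reaction energy.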